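Start with what is on the page: `C/[N+:7]([CH2-:4])=[CH:8]/[C:3](C)=O.C[C:2]#[C:1]C(F)F>>C[N:7]1[CH2:4][C:2](C)=[C:1](C(F)F)[C@@H:8]1[C:3](C)=O`. I read the left partner atom by atom. C8 carries a hydrogen and the acetyl group, whose carbonyl carbon is C3. N7 sits next to C8, carries a methyl group and bears the formal plus charge. C4 is a bare methylene end on N7 and bears the formal minus charge. Now the right partner, `C[C:2]#[C:1]C(F)F`. C1 and C2 are joined by the triple bond. C1 carries the difluoromethyl group, and C2 carries a methyl group.

Which bonds must change? Comparing the two sides, I count two that form: C8-C1 and C4-C2. C1 and C2 stay joined, by a double bond in the product, and the N7-C8 double bond becomes single. The product has a five-membered ring with one nitrogen and one carbon-carbon double bond. The acetyl group stays outside that ring, on the saturated carbon next to the nitrogen. The step drawn here, read from left to right, is a 1,3-dipolar cycloaddition of an azomethine ylide to an alkyne.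

The forecaster reasoned that the acetyl group on C8 would stabilize the ylide. The forecaster judged the alkyne to be not strongly activated. Both points should lift the barrier above that of a bare ylide with an activated alkyne. The inherent reactivity of the dipole should still keep the barrier in check. For the overall step, the forecaster reasoned that two new carbon-carbon sigma bonds would outweigh the lost alkyne pi bond and the lost pi system of the ylide. It thought that the lost ylide delocalization and acetyl conjugation would trim the exothermicity.

How high is the climb? Before any energy I fix the terms: unless something else is named, an energy here is an electronic energy at ωB97M-V/def2-TZVP on geometries from B3LYP-D3(BJ)/def2-SVP in the gas phase and a barrier is counted from the complex of the two partners. I take the bare value now. The calculation finds a 12.3 kcal/mol barrier above the complex of the two partners, in electronic energy at ωB97M-V/def2-TZVP//B3LYP-D3(BJ)/def2-SVP in the gas phase. The blind forecast of 13.0 kcal/mol for the barrier in electronic energy above the complex of the two partners at ωB97M-V/def2-TZVP//B3LYP-D3(BJ)/def2-SVP in the gas phase lies 0.7 kcal/mol over the calculated value and counts as a hit.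

I keep the same saddle point and change the kind of energy, one move at a time. The first move brings a 12.6 kcal/mol barrier above the complex of the two partners, in electronic energy with zero-point energy at ωB97M-V/def2-TZVP//B3LYP-D3(BJ)/def2-SVP in the gas phase. The next term is the heat taken up at constant pressure on the way to the saddle point. Here I write down an 11.7 kcal/mol barrier above the complex of the two partners, in enthalpy at ωB97M-V/def2-TZVP//B3LYP-D3(BJ)/def2-SVP in the gas phase. For free energy I note a 15.8 kcal/mol barrier above the complex of the two partners, in free energy (harmonic, 1 atm) at ωB97M-V/def2-TZVP//B3LYP-D3(BJ)/def2-SVP in the gas phase. The low modes get their own treatment in a 14.3 kcal/mol barrier above the complex of the two partners, in free energy (low modes after Grimme, 1 atm) at ωB97M-V/def2-TZVP//B3LYP-D3(BJ)/def2-SVP in the gas phase. Then I switch the standard state and note a 15.8 kcal/mol barrier above the complex of the two partners, in free energy (harmonic, 1 M) at ωB97M-V/def2-TZVP//B3LYP-D3(BJ)/def2-SVP in the gas phase. Its partner entry is a 14.3 kcal/mol barrier above the complex of the two partners, in free energy (low modes after Grimme, 1 M) at ωB97M-V/def2-TZVP//B3LYP-D3(BJ)/def2-SVP in the gas phase.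

Where does the step lead? The step shows a reaction energy of -63.5 kcal/mol between the minima at the two ends of the path, in electronic energy at ωB97M-V/def2-TZVP//B3LYP-D3(BJ)/def2-SVP in the gas phase. The same step shows a reaction energy of -57.9 kcal/mol between the minima at the two ends of the path, in electronic energy at B3LYP-D3(BJ)/def2-SVP in the gas phase. The blind forecast of -57.0 kcal/mol for the reaction energy in electronic energy between the minima at the two ends of the path at ωB97M-V/def2-TZVP//B3LYP-D3(BJ)/def2-SVP in the gas phase lies 6.5 kcal/mol over the calculated value.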